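For the step `CC(C)=C1[CH:9]=[CH:6][CH:5]=[CH:8]1.N#C[C:1]#[C:4]C#N>>CC(C)=C1[C@@H:9]2[CH:6]=[CH:5][C@H:8]1[C:4](C#N)=[C:1]2C#N`, how high is the barrier, and how far does that number differ from level to level on the same optimised structures?

Start with the drawn structures. In `N#C[C:1]#[C:4]C#N`, C1 and C4 are joined by a triple bond, and each of them carries a cyano group. In `CC(C)=C1[CH:9]=[CH:6][CH:5]=[CH:8]1`, a five-membered ring holds C9, C6, C5, C8 and one further carbon, which stands between C9 and C8. That further carbon has a double bond out of the ring to a carbon with two methyl groups. C9 and C8 each bear one hydrogen and have this substituted ring carbon as a neighbour. C9 is double-bonded to C6, C5 is double-bonded to C8, and a single bond joins C6 and C5. The product has C9 bonded to C1 and C8 bonded to C4, so two new bonds appear: C9-C1 forms and C8-C4 forms. Each joins a ring carbon to a carbon bearing a cyano group. C9-C6 drops to a single bond, C5-C8 drops to a single bond, C6-C5 rises to a double bond, and C1-C4 drops to a double bond. The double bond out of the ring stays as drawn.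

The step drawn here, read from left to right, is a Diels-Alder reaction with an alkyne as the dienophile.

The saddle point and the minima on both sides were optimised at B3LYP-D3(BJ)/def2-SVP in the gas phase, and at the saddle point the reacting atoms form a ring of six atoms. Three things are open. How high is the barrier at the level of the optimisation? How large is the reaction energy there? And what do the other levels give on the same structures?

Unless something else is named, an energy here is an electronic energy at B3LYP-D3(BJ)/def2-SVP in the gas phase and a barrier is counted from the separated molecules. The optimised structures give the step a barrier that comes to 8.1 kcal/mol in electronic energy above the separated molecules at B3LYP-D3(BJ)/def2-SVP in the gas phase. Its two sides are separated by a reaction energy that comes to -30.2 kcal/mol in electronic energy between the separate, relaxed molecules of the two sides at B3LYP-D3(BJ)/def2-SVP in the gas phase. These two values stand as the reference for every shift below.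

The next answer comes from a single point on the same structures. That single point gives the step a barrier that comes to 15.7 kcal/mol in electronic energy above the separated molecules at B3LYP/6-31G(d)//B3LYP-D3(BJ)/def2-SVP in the gas phase. For the two sides it gives a reaction energy that comes to -23.3 kcal/mol in electronic energy between the separate, relaxed molecules of the two sides at B3LYP/6-31G(d)//B3LYP-D3(BJ)/def2-SVP in the gas phase. Set against the reference, with B3LYP-D3(BJ)/def2-SVP as the reference, B3LYP/6-31G(d)//B3LYP-D3(BJ)/def2-SVP gives a barrier, counted from the separated molecules, that is 7.6 kcal/mol higher, in electronic energy in the gas phase.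

Now take a further single point on the same structures. The step carries a barrier that comes to 6.0 kcal/mol in electronic energy above the separated molecules at PBE0-D3(BJ)/def2-TZVP//B3LYP-D3(BJ)/def2-SVP in the gas phase. Between its two sides stands a reaction energy that comes to -37.8 kcal/mol in electronic energy between the separate, relaxed molecules of the two sides at PBE0-D3(BJ)/def2-TZVP//B3LYP-D3(BJ)/def2-SVP in the gas phase. As for the shift, with B3LYP-D3(BJ)/def2-SVP as the reference, PBE0-D3(BJ)/def2-TZVP//B3LYP-D3(BJ)/def2-SVP gives a barrier, counted from the separated molecules, that is 2.1 kcal/mol lower, in electronic energy in the gas phase.

Two single points remain, which share a functional and differ in basis set. Taking them one basis set after the other, the step has a barrier that comes to 11.6 kcal/mol in electronic energy above the separated molecules at ωB97X-D/6-311+G(d,p)//B3LYP-D3(BJ)/def2-SVP in the gas phase. The two sides then show a reaction energy that comes to -36.5 kcal/mol in electronic energy between the separate, relaxed molecules of the two sides at ωB97X-D/6-311+G(d,p)//B3LYP-D3(BJ)/def2-SVP in the gas phase. Its shift comes next: with B3LYP-D3(BJ)/def2-SVP as the reference, ωB97X-D/6-311+G(d,p)//B3LYP-D3(BJ)/def2-SVP gives a barrier, counted from the separated molecules, that is 3.5 kcal/mol higher, in electronic energy in the gas phase. With the other basis set, the step has a barrier that comes to 13.1 kcal/mol in electronic energy above the separated molecules at ωB97X-D/def2-TZVP//B3LYP-D3(BJ)/def2-SVP in the gas phase. The two sides show a reaction energy that comes to -34.9 kcal/mol in electronic energy between the separate, relaxed molecules of the two sides at ωB97X-D/def2-TZVP//B3LYP-D3(BJ)/def2-SVP in the gas phase. The last shift completes the answer: with B3LYP-D3(BJ)/def2-SVP as the reference, ωB97X-D/def2-TZVP//B3LYP-D3(BJ)/def2-SVP gives a barrier, counted from the separated molecules, that is 5.0 kcal/mol higher, in electronic energy in the gas phase.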